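Let me fix what stays put. Both reactions use the same fluorinated partner, `O=C=CF`. Both pair it with an aldehyde, and both end in a four-membered ring. I write out the methyl case: `O=[C:2]=[CH:9]F.C[CH:1]=[O:3]>>C[C@H:1]1[C@@H:9](F)[C:2](=O)[O:3]1`. Two bonds form, C9-C1 and C2-O3. C9-C2 drops to a single bond. C1-O3 drops to a single bond too. These four bonds are the same in both reactions, and I commit to that labelling.

Now the one change. The methyl member uses `C[CH:1]=[O:3]`. The methoxymethyl member uses `COC[CH:1]=[O:3]`. The group on C1 is all that varies. One hydrogen of the methyl group has become a methoxy group. That places a carbon between C1 and the ether oxygen. The varied group sits directly on C1, and C1 is a reacting atom: it is one end of the new bond C9-C1.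

That gives me my questions. What does this swap do to the barrier? How far has each new bond come? What charge sits on each reacting atom? Where does the step end?

I start with the barrier. For the energies, energies are given in electronic energy at ωB97M-V/def2-TZVP//B3LYP-D3(BJ)/def2-SVP in the gas phase, unless something else is named, and a barrier is counted from the separated molecules. As computed, from the methyl member to the methoxymethyl member the barrier in electronic energy above the separated molecules at ωB97M-V/def2-TZVP//B3LYP-D3(BJ)/def2-SVP in the gas phase goes down by 1.2 kcal/mol, from 12.8 kcal/mol to 11.6 kcal/mol.

Next I look at each member's transition state. For this part, charges are IAO charges and bond orders are Wiberg bond orders in the IAO basis, at B3LYP-D3(BJ)/def2-SVP. I take C9-C1 now, the bond on the atom that carries the group. Then I take C2-O3, the other new bond. Then I take the charges on C9, C2, C1 and O3. The two members are about the same in the share of its change in bond order that C9-C1 has made, the share of its change in bond order that C2-O3 has made, the charge on C9, the charge on C2, the charge on C1 and the charge on O3, all at the transition state. I also want the place of the saddle point on the path. In the calculation, the transition state is early in both members.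

Now the far end of the step, where the ring is closed in both members. By the calculation, the reaction energy in electronic energy between the separate, relaxed molecules of the two sides at ωB97M-V/def2-TZVP//B3LYP-D3(BJ)/def2-SVP in the gas phase for the methyl member, -45.3 kcal/mol, and that for the methoxymethyl member, -46.0 kcal/mol, are about the same.

One more pair of barriers remains, and I set it beside the pair I already have. The optimised structures give one more comparison: the barrier in electronic energy above the separated molecules at B3LYP-D3(BJ)/def2-SVP in the gas phase for the methoxymethyl member, 7.8 kcal/mol, is lower than that for the methyl member, 9.1 kcal/mol.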